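In `C[Se@:5](=[O:7])[CH:6]1CCC(C(F)(F)F)(C(F)(F)F)C[CH2:1]1>>C[Se:5][OH:7].FC(F)(F)C1(C(F)(F)F)CC[CH:6]=[CH:1]C1`, H1-O7 has to form, and H1-C1 and C6-Se5 have to break. C1-C6 rises to a double bond, and Se5-O7 drops to a single bond. The step drawn here, read from left to right, is a selenoxide syn elimination.

What do the structures offer for these changes? Se5 carries a methyl group, O7 and the ring carbon C6. H1 is bonded to C1, the ring neighbour of C6. Two trifluoromethyl groups share one further ring carbon, and the six-membered ring stays whole from left to right. On the right, Se5 keeps its methyl group and O7, and O7 now carries the former H1, in a small molecule separate from the ring.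

On which structures do the energies rest? The saddle point and the minima on both sides were optimised at B3LYP-D3(BJ)/def2-SVP, and every other level in this text is a single point on those structures.

How high is the barrier for this step, and how far does the number differ from level to level? The level is B3LYP-D3(BJ)/def2-SVP in the gas phase, the energies are given in electronic energy and a barrier is counted from the reactant at its lowest located minimum, unless something else is named. For the saddle point as optimised, the calculation finds a barrier of 19.4 kcal/mol above the reactant at its lowest located minimum, in electronic energy at B3LYP-D3(BJ)/def2-SVP in the gas phase.

What does a second level make of the same saddle point? A single point there yields a barrier of 22.7 kcal/mol above the reactant at its lowest located minimum, in electronic energy at PBE0-D3(BJ)/def2-TZVP//B3LYP-D3(BJ)/def2-SVP in the gas phase. A third level brings a barrier of 26.6 kcal/mol above the reactant at its lowest located minimum, in electronic energy at ωB97X-D/def2-TZVP//B3LYP-D3(BJ)/def2-SVP in the gas phase.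

Now the reaction energies: what lies between the left side and the right? The optimised minima show a reaction energy that comes to 2.1 kcal/mol between the separate, relaxed molecules of the two sides, in electronic energy at B3LYP-D3(BJ)/def2-SVP in the gas phase. The single points on the same minima come to a reaction energy that comes to 5.0 kcal/mol between the separate, relaxed molecules of the two sides, in electronic energy at PBE0-D3(BJ)/def2-TZVP//B3LYP-D3(BJ)/def2-SVP in the gas phase. The third level has a reaction energy that comes to 1.5 kcal/mol between the separate, relaxed molecules of the two sides, in electronic energy at ωB97X-D/def2-TZVP//B3LYP-D3(BJ)/def2-SVP in the gas phase.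

Which way, and by how much, does each single-point barrier differ from the barrier at the level of the geometry? For the second level, with B3LYP-D3(BJ)/def2-SVP as the reference, PBE0-D3(BJ)/def2-TZVP//B3LYP-D3(BJ)/def2-SVP gives a barrier, counted from the reactant at its lowest located minimum, that is 3.3 kcal/mol higher, in electronic energy in the gas phase. For the third, with B3LYP-D3(BJ)/def2-SVP as the reference, ωB97X-D/def2-TZVP//B3LYP-D3(BJ)/def2-SVP gives a barrier, counted from the reactant at its lowest located minimum, that is 7.2 kcal/mol higher, in electronic energy in the gas phase.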